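`COc1ccc([CH:1]=[N+:5]=[N-:2])cc1.CS[CH:6]=[CH2:8]`

Bonds to make: C1-C8 forms and N2-C6 forms. Nothing breaks outright. As drawn, C1-N5 drops to a single bond and C8-C6 drops to a single bond, while the middle nitrogen N5 keeps a double bond to N2 and the formal charges on the two nitrogens disappear.

The partners are `COc1ccc([CH:1]=[N+:5]=[N-:2])cc1`, where C1 carries the methoxyphenyl ring and N2 is the terminal nitrogen, and `CS[CH:6]=[CH2:8]`, where C6 carries the methylthio group and C8 is the methylene end. The product is `COc1ccc([C@@H:1]2[N:5]=[N:2][C@H:6](SC)[CH2:8]2)cc1`. Reading the labels: the carbon end of the three-atom unit C1, N5, N2 goes to the unsubstituted alkene carbon, and the terminal nitrogen goes to the sulfur-bearing carbon. At the saddle point the reacting atoms form a ring of five atoms: C1, N5, N2, C6, C8.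

Note to self on bookkeeping: saddle point and minima were optimised once, at B3LYP-D3(BJ)/def2-SVP, and every other level is a single point on those structures.

Questions I want answered. How high is the barrier at the geometry's own level? What does each of the other levels make of it? What is the reaction energy? How far does each level shift the barrier against the starting level?

Convention before any energy: what follows is electronic energy at B3LYP-D3(BJ)/def2-SVP in the gas phase wherever nothing else is named, with each barrier counted from the separated molecules.

For the barriers, on the geometries optimised at B3LYP-D3(BJ)/def2-SVP, the saddle point's and those of the minima on both sides, the barrier in electronic energy above the separated molecules in the gas phase comes to 9.8 kcal/mol at B3LYP-D3(BJ)/def2-SVP, 18.6 kcal/mol at B3LYP/def2-SVP, 9.2 kcal/mol at PBE0-D3(BJ)/def2-SVP, 11.4 kcal/mol at PBE0-D3(BJ)/def2-TZVP, 13.8 kcal/mol at ωB97M-V/def2-TZVP and 13.6 kcal/mol at ωB97X-D/6-311+G(d,p).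

Next, the reaction energies, same order of levels. At the geometry's own level I get a reaction energy of -31.2 kcal/mol in electronic energy between the separate, relaxed molecules of the two sides at B3LYP-D3(BJ)/def2-SVP in the gas phase. With the dispersion term left off there is a reaction energy of -23.3 kcal/mol in electronic energy between the separate, relaxed molecules of the two sides at B3LYP/def2-SVP//B3LYP-D3(BJ)/def2-SVP in the gas phase. The next level has a reaction energy of -39.1 kcal/mol in electronic energy between the separate, relaxed molecules of the two sides at PBE0-D3(BJ)/def2-SVP//B3LYP-D3(BJ)/def2-SVP in the gas phase. Its partner with the other basis set has a reaction energy of -36.2 kcal/mol in electronic energy between the separate, relaxed molecules of the two sides at PBE0-D3(BJ)/def2-TZVP//B3LYP-D3(BJ)/def2-SVP in the gas phase. Then comes a reaction energy of -37.6 kcal/mol in electronic energy between the separate, relaxed molecules of the two sides at ωB97M-V/def2-TZVP//B3LYP-D3(BJ)/def2-SVP in the gas phase. The remaining single point yields a reaction energy of -37.7 kcal/mol in electronic energy between the separate, relaxed molecules of the two sides at ωB97X-D/6-311+G(d,p)//B3LYP-D3(BJ)/def2-SVP in the gas phase.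

Now the shifts of the barrier against the geometry's own level. On the dispersion term: at B3LYP-D3(BJ)/def2-SVP, in electronic energy, the D3(BJ) dispersion term lowers the barrier, counted from the separated molecules, by 8.8 kcal/mol. For the other levels in turn, going from B3LYP-D3(BJ)/def2-SVP to PBE0-D3(BJ)/def2-SVP//B3LYP-D3(BJ)/def2-SVP, in electronic energy in the gas phase, moves the barrier, counted from the separated molecules, by 0.6 kcal/mol, which counts as about the same. Next, going from B3LYP-D3(BJ)/def2-SVP to PBE0-D3(BJ)/def2-TZVP//B3LYP-D3(BJ)/def2-SVP, in electronic energy in the gas phase, raises the barrier, counted from the separated molecules, by 1.6 kcal/mol. After that, going from B3LYP-D3(BJ)/def2-SVP to ωB97M-V/def2-TZVP//B3LYP-D3(BJ)/def2-SVP, in electronic energy in the gas phase, raises the barrier, counted from the separated molecules, by 4.0 kcal/mol. To finish the list, going from B3LYP-D3(BJ)/def2-SVP to ωB97X-D/6-311+G(d,p)//B3LYP-D3(BJ)/def2-SVP, in electronic energy in the gas phase, raises the barrier, counted from the separated molecules, by 3.8 kcal/mol.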